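What did the forecaster first think on seeing `OC[C@H]1CCCO1` next to `C=CC` and `O=CCO`? The forecaster pictured one cyclic event in which all the changing bonds would take part at a single transition state. With labels, the step is `OC[C@@H:9]1[O:8][CH2:1][CH2:7][CH2:4]1>>[CH3:1][CH:7]=[CH2:4].OC[CH:9]=[O:8]`.

What can be read off the drawn structures? The reactant is a five-membered ring of four carbons and O8, and C9 carries the hydroxymethyl group. C1-O8 breaks and C9-C4 breaks, so the ring falls into two pieces. C7-H7 breaks and C1-H7 forms, which puts H7 on the carbon that was bonded to oxygen. In the products C4-C7 is drawn double and C9-O8 is drawn double. The reacting atoms form a ring of six atoms at the transition state.

Where did the forecaster place the transition state? It reasoned that the bonds made would repay the bonds given up only in part, so the step should cost energy. It inferred that the transition state should therefore look like the products and be late.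

What did that mean for the two distances it named? The forecaster expected the carbon-oxygen bond to be stretched well beyond its normal length. The forecaster expected the migrating hydrogen to sit closer to its new carbon than a symmetric midpoint would put it.

How high did it think the barrier would be? The forecaster argued that a carbon-oxygen and a carbon-carbon single bond should both be largely broken at the top, so that much thermal activation would be required. It thought that the hydroxymethyl group would change little, since it would stand outside the cyclic array.

Bond orders (Wiberg, IAO basis) and IAO charges are ours, at B3LYP-D3(BJ)/def2-SVP on the geometries of the data set of Grambow, Pattanaik and Green, as is any energy named at that level. The saddle point and the energies at B97-D3/def2-mSVP are that set's own: electronic energies in the gas phase, each side as the set optimised it, the molecules of a side together as one complex. The set checked that the motion of the imaginary mode fits the bonds that change, and it reports no path followed down from the saddle point.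

What does the saddle point look like? The calculation gives lengths of 1.32 Å for C1-H7 and 1.37 Å for C7-H7 and 1.77 Å for C9-C4 and 2.32 Å for C1-O8 at the transition state. For reference, the ring bonds stand as C1-O8 at 1.43 Å in the reactant and C9-C4 at 1.55 Å.

How far has each bond come? On the ring bond to oxygen: C1-O8 has made 75% of its change in bond order at the transition state. On the carbon-carbon bond: C9-C4 has made 33% of its change in bond order, and C1-O8 is further along than C9-C4 at the transition state. The carbon-carbon bond is thus less broken than the forecaster expected. On the two bonds to H7: C1-H7 has made 50% of its change in bond order at the transition state, and C7-H7 has made 56% of its change in bond order. Across all four, the four forming and breaking bonds have made 54% of their change in bond order on average.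

Where does the charge sit? The calculation puts -0.42 e on O8 in the reactant and -0.60 e on O8 at the transition state.

What are the energies? The calculation gives a barrier above the reactant that comes to 83.0 kcal/mol. Between the two sides it gives a 20.1 kcal/mol reaction energy. For the way back it gives a reverse barrier above the products' complex that comes to 62.9 kcal/mol.

What became of each item? On the position of the transition state: the blind forecast that the transition state would be late does not hold: the saddle point is central. On the new bond to H7: the blind forecast of 1.45 Å for C1-H7 at the transition state was 0.13 Å too long, which counts as a hit. On the ring bond to oxygen: the forecast of 2.05 Å for C1-O8 was 0.27 Å too short. On the barrier: the blind forecast of 66.0 kcal/mol for the barrier was 17.0 kcal/mol too low.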